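Which bonds have to be made and broken in `CC(C)O/C=[C:4]1\[CH2:3][C:6](=O)[O:7]1>>CC(C)OC=[C:4]=[O:7].O=[C:6]=[CH2:3]`?

Two bonds have to break, C3-C4 and C6-O7, while C3-C6 rises to a double bond and O7-C4 rises to a double bond. The step drawn here, read from left to right, is a [2+2] cycloreversion of a 4-alkylidene beta-lactone to two ketenes.

No pair of atoms is joined on the right that was apart on the left: C3 and C6 share a single bond in the reactant, and so do O7 and C4. The left side is one molecule, `CC(C)O/C=[C:4]1\[CH2:3][C:6](=O)[O:7]1`, with a four-membered ring. In that ring, C3 is a methylene carbon with two hydrogens, C6 is a carbonyl carbon, and O7 is the ring oxygen. C4 carries an exocyclic double bond to a carbon with one hydrogen, and that carbon bears the isopropoxy group through its oxygen.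

The right side is two molecules. One is isopropoxyketene, `CC(C)OC=[C:4]=[O:7]`, in which C4 is the central ketene carbon and O7 is the ketene oxygen. The isopropoxy group stands on the ketene's other end. The second is the unsubstituted ketene, `O=[C:6]=[CH2:3]`, in which C6 is the central carbon and C3 is the methylene end.

A reaction energy here is the product side's energy less the reactant side's, taken between the separate, relaxed molecules of the two sides; throughout this class one molecule becomes two; geometries, harmonic frequencies and energies are all computed at B3LYP-D3(BJ)/def2-SVP in the gas phase. In electronic energy the reaction energy is 36.9 kcal/mol, with zero-point energy 31.5 kcal/mol: this step's correction comes to -5.4 kcal/mol. The correction is a change in zero-point energy, the energy that every vibration keeps even at absolute zero: where one molecule splits, some of its vibrations turn into translation and rotation of the two parts, which takes from the product side's zero-point energy. Whatever the class, over 8,144 computed steps in which one molecule becomes two, the largest with 24 non-hydrogen atoms, the corrections centre on a median of -3.8 kcal/mol, with four in five between -5.0 kcal/mol and -2.4 kcal/mol; so a step of no known class is estimated by its electronic reaction energy less 3.8 kcal/mol, with 1.4 kcal/mol as the margin. -4.9 kcal/mol is the median correction of 54 counted steps of this one class; four in five of them lie from -5.3 kcal/mol to -4.5 kcal/mol; this step's own correction lies under that range. On a further step of the class the estimate of the reaction energy with zero-point energy is its electronic reaction energy less 4.9 kcal/mol, give or take 0.4 kcal/mol, as far as that range reaches from the median; both margins are on the correction between the two kinds of energy, neither on the level's own error. Worked on this step, the rule by the count of molecules gives 33.1 kcal/mol; computed: 31.5 kcal/mol; 1.6 kcal/mol apart, outside the count's margin of 1.4 kcal/mol. The class's rule yields 36.9 kcal/mol less 4.9 kcal/mol, that is 32.0 kcal/mol, and leaves 0.5 kcal/mol to the computed 31.5 kcal/mol: outside the class's margin of 0.4 kcal/mol; of the two the class's rule lands nearer.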